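The bonds to be made and broken stand in the labels of `C[CH:1]=[CH2:6].[H]/N=[CH:5]\[CH:2](C)C>>C[C:2](C)=[C:5]=N.C[CH2:1][CH3:6]`: C1-H2 and C6-H5 form, H2-C2 and H5-C5 break. What is called its class here: steps of two public data sets, computed anew, whose bonds form, break and change in order between the same elements and in the same pattern as this one's.

What are the two molecules that meet? The first, `[CH2:6]=[CH:1]C`, is propene. Its double bond is C1-C6. C1 carries the methyl group and one hydrogen, and C6 is the methylene end. The second, `[H]/N=[CH:5]\[CH:2](C)C`, is an imine. C5 is its imine carbon, with a double bond to a nitrogen that bears one hydrogen. C5 also carries H5 and is joined to C2. C2 carries two methyl groups and H2.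

Where does each hydrogen go? Both hydrogens come from neighbouring carbons of the imine, and both end on the two carbons of propene. H2 passes from C2 to C1, and H5 passes from C5 to C6. Neither the nitrogen nor its hydrogen stands among the atoms that change partners, and the double bond from C5 to the nitrogen is drawn on both sides of the reaction.

What becomes of the two carbon-carbon bonds between the hydrogen-bearing atoms? C2-C5 rises to a double bond. C1-C6 drops to a single bond.

What comes out? One product is the ketenimine `C[C:2](C)=[C:5]=N`, whose C5 now bears two double bonds and no hydrogen. The other is propane, `C[CH2:1][CH3:6]`, with a new hydrogen on C1 and on C6.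

What do the reacting atoms form at the saddle point? They form a ring of six atoms: C1, C6, H5, C5, C2 and H2.

Geometries from B3LYP-D3(BJ)/def2-SVP; on them electronic energies in the gas phase, barriers from the separated molecules.

This step's barrier reads 61.9 kcal/mol at M06-2X/def2-TZVP and 62.1 kcal/mol at ωB97M-V/def2-TZVP, a move by +0.2 kcal/mol. Eight of ten of the 71 steps of its class computed alike show a move between -0.2 kcal/mol and +1.1 kcal/mol, with a median of +0.4 kcal/mol: this step lies inside that span. Between M06-2X/def2-TZVP and ωB97M-V/def2-TZVP the class's median move is small, +0.4 kcal/mol: on a next step of this class computed alike it is the allowance that counts: 0.7 kcal/mol around the barrier at M06-2X/def2-TZVP with the median added, as in eight of ten or more of these steps. For this step the sum is 62.3 kcal/mol and the barrier at ωB97M-V/def2-TZVP 62.1 kcal/mol: 0.2 kcal/mol apart, within the allowance; taken as it is, the barrier at M06-2X/def2-TZVP misses that at ωB97M-V/def2-TZVP by 0.2 kcal/mol; this step is itself among the 71 steps counted.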